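`C[C@H]1[C@H]([N+](=O)[O-])[C@@:7]2(C)[N:5]=[N:2][C@@H:9]1[N:1]=[N:3]2`

A methyl group sits on C7 and a hydrogen on C9. The carbon joined to C7 carries the nitro group, and the carbon joined to C9 carries a second methyl group. These groups stand in the reaction as drawn: `C[C@H]1[C@H]([N+](=O)[O-])[C@@:7]2(C)[N:5]=[N:2][C@@H:9]1[N:1]=[N:3]2>>C[C@H]1[C@H]([N+](=O)[O-])[C:7](C)=[N:5][N:2]=[CH:9]1.[N:1]#[N:3]`.

As drawn, from left to right, this step is a retro-Diels-Alder loss of dinitrogen from the bicyclic adduct of an azine and an alkene.

What is the reactant? `C[C@@H]1[C@H:9]2[N:1]=[N:3][C@:7](C)([N:5]=[N:2]2)[C@H]1[N+](=O)[O-]` is a bicyclic molecule with C7 and C9 as its bridgeheads. Three bridges of two atoms each link these bridgeheads. One bridge is N5 and N2, joined by a double bond, with N5 on C7 and N2 on C9. Another is N3 and N1, also joined by a double bond, with N3 on C7 and N1 on C9. The third is the pair of carbons that carry the nitro group and the second methyl group.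

Which bridge is lost? Two bonds break, C7-N3 and N1-C9, and these release the N3 and N1 pair from the bicycle. N3-N1 rises to a triple bond, and that pair departs as dinitrogen, `N#N`.

What happens in the bridge that remains? In the same step, C7-N5 rises to a double bond and C9-N2 rises to a double bond, while N2-N5 drops to a single bond.

What stays untouched? No bond to the nitro group or to either methyl group changes, and the carbon bridge remains as drawn. Its two carbons are stereocentres on both sides of the reaction, while C7 and C9 are stereocentres in the reactant alone.

What is new in `C[C:7]1=[N:5][N:2]=[CH:9][C@@H](C)[C@@H]1[N+](=O)[O-]`? The bicycle has become a single six-membered ring. C7 keeps its methyl group and C9 its hydrogen, each now at one end of the diaza unit.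

In this class one molecule passes through the saddle point; level, geometries and harmonic frequencies: B3LYP-D3(BJ)/def2-SVP; an ideal gas, 298.15 K, 1 atm; barriers count from the reactant at its lowest located minimum. Added here are the changes in zero-point energy and thermal enthalpy and the entropy term, which is minus the temperature times the change in entropy. 8.7 kcal/mol in electronic energy, 6.7 kcal/mol in free energy: a correction of -2.0 kcal/mol. One molecule keeps its translation and nearly all its rotation: the entropy term alone comes to -0.5 kcal/mol. 214 reactions of the class are counted: their median correction is -2.2 kcal/mol, and four of five run from -2.4 kcal/mol to -1.9 kcal/mol; here it lies inside that range. What to try on a further reaction of the class: take off 2.2 kcal/mol, allow a margin of 0.3 kcal/mol; at least four cases in five stayed inside that. Here: 6.5 kcal/mol with the median correction, 6.7 kcal/mol by the calculation: 0.2 kcal/mol apart, inside the margin.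

How often such an estimate holds was counted on some computed cases of the class; for further cases it may hold less often.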